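Two bonds have to be made in `CC(C)[C:5](C(C)C)=[C:8]=O.C[C:1]#[CH:4]>>CC(C)[C:5]1(C(C)C)[C:8](=O)[CH:4]=[C:1]1C`: C5-C1 and C8-C4. As drawn, from left to right, this step is a [2+2] cycloaddition of a ketene with an alkyne to a cyclobutenone. On the left stands the ketene `CC(C)[C:5](=[C:8]=O)C(C)C`. Its C5 carries two isopropyl groups and is doubly bonded to C8, and C8 has a second double bond, to the oxygen. The partner is propyne, `[CH:4]#[C:1]C`, with C1 and C4 joined by the triple bond; C1 bears the methyl group and C4 bears the one hydrogen. On the right stands `C[C:1]1=[CH:4][C:8](=O)[C:5]1(C(C)C)C(C)C`, one molecule built on a four-membered ring. The new bonds tie the methyl-bearing C1 to C5, the carbon with the two isopropyl groups, and the hydrogen-bearing C4 to the carbonyl carbon C8. C5-C8 drops to a single bond and becomes the ring edge between those two carbons. C4-C1 is drawn triple on the left and double on the right, and it is the one double bond inside the ring. C5 now has four carbon neighbours: two isopropyl groups, C8 and C1. The carbon-oxygen double bond at C8 is a ring ketone on this side.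

The energies are electronic, in the gas phase; both levels are run on one set of geometries, from B3LYP-D3(BJ)/def2-SVP; reaction energies are differences between the separate, relaxed molecules of the two sides. At B3LYP-D3(BJ)/def2-SVP this step's reaction energy is -45.4 kcal/mol; at B3LYP-D3(BJ)/def2-TZVP it is -37.3 kcal/mol: a shift of +8.1 kcal/mol. Within the class, over 76 counted steps, the shift has its median at +7.1 kcal/mol; +5.9 kcal/mol to +8.0 kcal/mol holds eight of ten; among those counted, this step lies over that span. For a further step in this class, the estimate of the reaction energy at B3LYP-D3(BJ)/def2-TZVP is the value at B3LYP-D3(BJ)/def2-SVP plus 7.1 kcal/mol, allowing 1.2 kcal/mol (how far that span reaches from its median); it is the shift's spread that the margin measures: how near either level comes to the true value is another matter. On this step: -45.4 kcal/mol plus 7.1 kcal/mol gives -38.3 kcal/mol, where B3LYP-D3(BJ)/def2-TZVP gives -37.3 kcal/mol; the two values lie 1.0 kcal/mol apart, inside the margin; since the margin is the span's longer side, a step beyond the end nearer the median can still lie inside it.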